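I begin with the bonds that form and break, and I set the step down first: `[Rh+:2]<-1<-2<-3<-4(<-[c]5(C)[c]1([c-]4(C)[c]3([c]52C)C)C)([O:5]C(=[O:6])C)[N:1](C(c1[cH:3]sc(NC(=O)c2csc(n2)NC(=O)C)n1)=O)OC>>[Rh+:2]1<-2<-3<-4<-5([N:1](C(c6[c:3]1sc(NC(=O)c1csc(NC(=O)C)n1)n6)=O)OC)(<-[O:5]=C([OH:6])C)<-[c]1(C)[c-]2(C)[c]3(C)[c]5([c]41C)C`

In the drawing Rh2-C3 and H3-O6 form while C3-H3 breaks. The step is a metalation of an aromatic carbon by rhodium, with the proton passed to a bound carboxylate. Before I read the drawing, I note where my numbers come from. OrbMol v2 (a neural network potential) provided both geometries and energies. Now I turn to the metal. The ligands of Rh2 at the start include pentamethylcyclopentadienyl and acetate. N1 sits on Rh2 as well. It is an amide nitrogen with a methoxy group on it. The whole is neutral, as the charges drawn on the metal and on its ring cancel. C3 belongs to a five-membered ring with sulfur and nitrogen, and that ring carries the amide carbonyl. H3 is the hydrogen on C3. O5 is the acetate oxygen on Rh2, and O6 is its carbonyl partner, the atom that takes H3. At the end, Rh2, N1, the carbonyl carbon and two ring carbons form a five-membered ring. The acid stays on Rh2 through O5.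

How far is C3 from the metal before the step? Though it is not drawn, at the start C3 is in contact with Rh2. Rh2-C3 goes from 2.38 Å at the start to 2.17 Å at the saddle and to 2.03 Å at the end. Where is H3 on its way across? At the start C3-H3 is 1.08 Å, at the transition state 1.33 Å. H3-O6 moves from 1.29 Å at the saddle to 0.99 Å at the end. What does O5 do meanwhile? Rh2-O5 stands at 2.12 Å in the transition structure, against 2.07 Å at the start and 2.20 Å at the end. How are the atoms laid out around the moving hydrogen and the metal? The angle C3-H3-O6 is 173° at the saddle point. At the transition state the angle O5-Rh2-C3 comes to 95°. At the transition state the angle N1-Rh2-C3 is 79°, at the end 77°.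

What does the climb cost? OrbMol v2 imitates ωB97M-V/def2-TZVPD, and a small network trained at that level on similar steps corrected the electronic energies. The start is the form with one arm of the carboxylate free, and the cost of reaching it from the chelate is not counted. The zero is the starting form, with gas-phase electronic energy. I read off an activation barrier of 12.4 kcal/mol. The barrier is that of a single initial conformer. The end lies at 0.1 kcal/mol against the start, which counts as level. Zero-point energy is left out of the electronic energies, while a hydrogen moves in this step. Just this one step of the cycle was computed.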